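The step on my notebook page: `C/[CH:2]=[N+:6]1\CCC(=O)[N-:1]1.C[CH:5]=[O:9]>>C[C@@H:2]1[N:6]2CCC(=O)[N:1]2[O:9][C@@H:5]1C`. Start with what sits on the atoms that react. C2 carries a methyl group and a hydrogen, and it is double-bonded to N6, which bears the formal plus charge. N1, the neighbour of N6, bears the formal minus charge and is also bonded to a carbonyl carbon. The first reactant, `C/C=[N+]1\CCC(=O)[N-]1`, is built on a five-membered ring with two nitrogens side by side, two methylene groups and a carbonyl group. In the second reactant, `C[CH:5]=[O:9]`, C5 carries a methyl group and a hydrogen, and it is double-bonded to O9.

Reading across the arrow, C2-C5 forms and N1-O9 forms. C2-N6 drops to a single bond, and C5-O9 drops to a single bond. The product, `C[C@H]1ON2C(=O)CCN2[C@H]1C`, has two five-membered rings that share a nitrogen-nitrogen bond.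

The step drawn here, read from left to right, is a 1,3-dipolar cycloaddition of an azomethine imine to a carbonyl group. This way round is one of two ways in which these two partners could add; calculation alone does not settle which way such partners take in an experiment.

The drawing gives the connections and leaves the path open, so the rest comes from the calculation. Energies are given in electronic energy at B3LYP-D3(BJ)/def2-SVP in the gas phase and a barrier is counted from the complex of the two partners, unless something else is named. Bond orders are Wiberg bond orders in the IAO basis.

The atoms to watch are C2 and C5 on one side, N1 and O9 on the other. 50% of the way along the stretch of the path in which the bonds change, the electronic energy at B3LYP-D3(BJ)/def2-SVP in the gas phase lies 28.9 kcal/mol above the complex of the two partners; C2-C5 measures 1.92 Å (bond order 0.50), N1-O9 measures 2.20 Å (0.22).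

Where does the transition state lie? The transition state comes at 62% of the stretch of the path in which the bonds change. The transition state on this path is endo, with the methyl group on C5 pointing to the side of N6. The climb to it comes out as a 30.1 kcal/mol barrier above the complex of the two partners, in electronic energy at B3LYP-D3(BJ)/def2-SVP in the gas phase. Beside it stands a 32.1 kcal/mol barrier above the complex of the two partners, in electronic energy at ωB97M-V/def2-TZVP//B3LYP-D3(BJ)/def2-SVP in the gas phase.

How far have the two forming bonds come at that saddle point? At the transition state the two forming bonds stand, on average, at 57% of their change in bond order; under 40% counts as early and over 60% as late, so it is central; the per cent of the stretch measures something else, the place on the way. And which of the two has come further there? At the transition state, N1-O9 is less advanced than C2-C5.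

Now look again at N1 and O9, and at C2 and C5. 75% of the way along the stretch of the path in which the bonds change, the electronic energy at B3LYP-D3(BJ)/def2-SVP in the gas phase lies 29.7 kcal/mol above the complex of the two partners; C2-C5 measures 1.65 Å (bond order 0.82), N1-O9 measures 1.92 Å (0.48).

The point at 75% of that stretch is not the path's end: its energy stands 4.2 kcal/mol above the minimum at the product end of the path. The step as a whole carries a reaction energy of 25.5 kcal/mol between the minima at the two ends of the path, in electronic energy at B3LYP-D3(BJ)/def2-SVP in the gas phase.

Do the two new bonds change together, or one after the other? Along the path C2-C5 changes before N1-O9. The path has a single stage. Bond by bond, C2-C5 is half changed at 49% of the stretch of the path in which the bonds change, and N1-O9 is half changed at 70% of that stretch.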